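Question: which bonds change in the step `C[B:2](C)[O:3][CH:9]=[CH2:6].C=C[CH:1]=[O:7]>>C=C[C@@H:1]([CH2:6][CH:9]=[O:3])[O:7][B:2](C)C`, and what margin does it teach for a further step of its class?

On the left stand two molecules. In the enolate `C[B:2](C)[O:3][CH:9]=[CH2:6]`, boron B2 carries two methyl groups and O3, and O3 sits on the vinyl carbon C9, whose double-bond partner C6 is a methylene end. In the aldehyde `C=C[CH:1]=[O:7]`, the carbonyl carbon C1 carries one hydrogen, a vinyl group and the double bond to O7. As drawn, from left to right, this step is an aldol addition of a boron enolate to an aldehyde over a ring of six in which boron passes from the enolate's oxygen to the aldehyde's. On the right stands one molecule, `C=C[C@@H:1]([CH2:6][CH:9]=[O:3])[O:7][B:2](C)C`. Its new C6-C1 bond joins the methylene end of the enolate to the carbonyl carbon, and the new B2-O7 bond puts the boron with its two methyl groups on the oxygen of the former aldehyde. O3-B2 is lost. C9-O3 rises to a double bond, which leaves C9 as the carbon of a new aldehyde group with one hydrogen, and C6-C9 drops to a single bond. O7-C1 drops to a single bond too. C1 now carries four different groups, namely hydrogen, the vinyl group, O7 and C6, and the product is drawn with one defined configuration at this centre.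

Reaction energies are differences between the separate, relaxed molecules of the two sides; both levels are run on one set of geometries, from B3LYP-D3(BJ)/def2-SVP; electronic energies in the gas phase are used throughout. This step's reaction energy reads -17.9 kcal/mol at B3LYP/def2-SVP and -24.0 kcal/mol at B3LYP-D3(BJ)/def2-SVP: the reaction energy shifts by -6.1 kcal/mol. For this class (54 counted steps), the median shift is -5.6 kcal/mol and eight of ten fall between -7.0 kcal/mol and -2.9 kcal/mol; among those counted, this step lies inside that span. With a further step of this class in hand, its reaction energy at B3LYP/def2-SVP less 5.6 kcal/mol stands for the one at B3LYP-D3(BJ)/def2-SVP, allowing 2.7 kcal/mol (how far the span above reaches from its median); that margin is on the change of level alone. For this step the rule yields -17.9 kcal/mol less 5.6 kcal/mol, that is -23.5 kcal/mol, against -24.0 kcal/mol at B3LYP-D3(BJ)/def2-SVP, 0.5 kcal/mol away, inside the margin.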